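The bonds come first, as drawn in `c1ccccc1[C@@]1(c2cccs2)Oc2c(C(=O)[C:2]1=[CH2:3])cccc2.[C:8](F)(F)F>>c1cccc([C@@]2(c3cccs3)Oc3c(C([C:2]2[CH2:3][C:8](F)(F)F)=O)cccc3)c1`. C3-C8 forms, and no bond breaks. C3-C2 becomes single. The step is an attack of a carbon radical at the methylene end of an alkene that bears a carbonyl group. What sits on and next to the reacting atoms? C8 carries three fluorine atoms, and C3 carries two hydrogens. C2 is bonded to the carbonyl carbon and to the ring carbon that bears the phenyl group, the thiophene ring and the ring oxygen. The product is drawn with its radical centre on C2.

A sceptic wants lengths before energies. How close do C3 and C8 stand at the saddle point, and has C3-C2 changed in length there? A comparison needs a reference for C3-C2, and the calculation returns C3-C2 of length 1.33 Å at the start of the path. What about the saddle point? The optimised structure places C3-C8 at 2.48 Å at the saddle, beside C3-C2 measuring 1.34 Å in the transition state. And what do the two bonds look like in the product? Its geometry has C3-C8 of length 1.52 Å at the path's product end, with C3-C2 of length 1.49 Å in the path's last minimum.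

Two questions remain: how high does the barrier lie, and where does the step come out? Now to the energies: counting starts at the complex of both partners, with gas-phase free energy (1 atm, 298 K, low modes treated after Grimme). The source of the structures and energies is a neural network potential named OrbMol v2. The calculation gives the step a 2.4 kcal/mol barrier. For the second question, the answer is a reaction energy of -37.9 kcal/mol, between the minima at either end. Only one starting conformer and arrangement of the partners was followed. The potential mimics ωB97M-V in def2-TZVPD.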